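You have an ethyl ester group and a hydrogen on a carbon with a formal negative charge, and that carbon is bonded to a positively charged sulfur that also carries a methyl group and an allyl group: `CCOC(=O)[CH-:7][S@+:3](C)[CH2:1][CH:8]=[CH2:2]>>CCOC(=O)[C@@H:7]([CH2:2][CH:8]=[CH2:1])[S:3]C`. The step drawn here, read from left to right, is a [2,3]-sigmatropic rearrangement of an allylic sulfonium or ammonium ylide.

Which atoms react? Start at C7, the carbon with the negative charge. It bears the hydrogen and the ester group, and its remaining bond runs to S3. S3 holds the positive charge and has three carbon neighbours: C7, the methyl carbon and C1. The drawing marks S3 as a stereocentre. The molecule as a whole is neutral, with its two formal charges on neighbouring atoms. C1 is a methylene joined to C8, and C8 bears one hydrogen and a double bond to C2, the terminal methylene. You can trace a chain of five atoms: C7, S3, C1, C8, C2. Its two ends, C7 and C2, share no bond in the reactant.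

What changes along that chain? The bond C2-C7 forms and the bond C1-S3 breaks. In the same step, C8-C1 rises to a double bond and C2-C8 drops to a single bond. And what stays? S3 keeps C7 and its methyl group, and the ester group stays on C7.

What is new in the product? C7 now bears four different groups, C2 among them, and the drawing gives it a defined configuration. C1 is now the terminal methylene, and no atom carries a formal charge.

Geometries from B3LYP-D3(BJ)/def2-SVP; on them electronic energies in the gas phase, barriers from the reactant at its lowest located minimum. +9.6 kcal/mol: by so much this step's barrier moves from B3LYP-D3(BJ)/def2-SVP, 8.0 kcal/mol, to ωB97M-V/def2-TZVP, 17.6 kcal/mol. Its class, 31 steps computed alike, has a median of +6.3 kcal/mol for that change, with eight of ten from +4.0 kcal/mol to +8.8 kcal/mol: this step lies over the upper end of that span. For a next step of this class computed alike: add the class's median to the barrier at B3LYP-D3(BJ)/def2-SVP and allow for 2.5 kcal/mol: in eight of ten or more of these steps the sum lay that near the barrier at ωB97M-V/def2-TZVP. This step's own sum, 14.3 kcal/mol, misses its barrier at ωB97M-V/def2-TZVP by 3.3 kcal/mol: more than the allowance; without the median added the miss is 9.6 kcal/mol; this step is itself among the 31 steps counted.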